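Notes to self, groups at the reacting atoms straight from the drawing of `C[Si](C)(C)[C@@H:6]1[C:5](=O)[CH:2]=[C:9]1c1ccccn1>>C[Si](C)(C)/[CH:6]=[C:9](\c1ccccn1)[CH:2]=[C:5]=O`: C6 carries a trimethylsilyl group and one hydrogen, C9 carries a pyridyl group joined through the ring carbon next to the pyridine nitrogen, C2 carries one hydrogen, and C5 is the carbonyl carbon with its oxygen. As drawn, from left to right, this step is an electrocyclic ring opening of a cyclobutenone to a vinylketene.

The reactant holds a four-membered ring of carbon atoms with a ketone in it, and the pyridine ring is attached to that ring as a substituent. C6 is the one ring atom with four single bonds, and it is a stereocentre as drawn, its partners being silicon, hydrogen, C5 and C9. The product has no four-membered ring: it is an open chain running from the silyl group through C6, C9, C2 and C5 to the oxygen, with the pyridyl group as a branch at C9. C6 is no longer a stereocentre there. On to the bonds. C5-C6 breaks, and C5 and C6 have no bond between them on the product side. No new pair of atoms is joined in this step. C5-C2 rises to a double bond. C5 now has a double bond on each side, one to C2 and one to oxygen, and that end of the chain is the ketene. C9-C6 rises to a double bond. C6 is now an alkene carbon bearing silicon and hydrogen. C2-C9 drops to a single bond, the link between the alkene and the ketene.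

By reaction energy is meant the difference between the reactant and the product, each at its lowest located minimum; both levels are run on one set of geometries, from B3LYP-D3(BJ)/def2-SVP; the comparison is of electronic energies in the gas phase. This step's reaction energy reads 0.0 kcal/mol at M06-2X/def2-TZVP and 2.1 kcal/mol at ωB97M-V/def2-TZVP: the reaction energy shifts by +2.1 kcal/mol. For this class (919 counted steps), the same change of level shifts the reaction energy by +2.5 kcal/mol in the median, by +2.0 kcal/mol to +3.1 kcal/mol in eight of ten; this step is among those counted and lies inside that span. For a further step in this class, add 2.5 kcal/mol to the value at M06-2X/def2-TZVP, and the result estimates that step's reaction energy at ωB97M-V/def2-TZVP, give or take 0.6 kcal/mol (how far that span reaches from its median); it is the shift's spread that the margin measures: how near either level comes to the true value is another matter. On this step: 0.0 kcal/mol plus 2.5 kcal/mol gives 2.5 kcal/mol; the calculation at ωB97M-V/def2-TZVP has 2.1 kcal/mol, 0.4 kcal/mol away, inside the margin.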